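`OC[C@@H:8]1[CH:5]=[CH:9][CH2:4]1`

You have four bonds to follow in this step, C8-C4, C8-C5, C9-C4 and C5-C9, and the reaction as drawn holds all of them: `OC[C@@H:8]1[CH:5]=[CH:9][CH2:4]1>>OC/[CH:8]=[CH:5]/[CH:9]=[CH2:4]`. As drawn, from left to right, this step is an electrocyclic ring opening of a cyclobutene. What does the reactant look like? It is a ring of four carbon atoms, and if you walk round it you meet C8, C5, C9 and C4, with C4 bonded back to C8. What does each of these atoms carry? C5 and C9 share the one double bond of the ring, and each bears one hydrogen. C4 is a methylene carbon with two hydrogens. C8 bears one hydrogen and the one substituent of the molecule, a hydroxymethyl group, which ends in a free hydroxyl. C8 has four different partners and is the one stereocentre drawn. The atoms of the hydroxymethyl group carry no labels, and none of the four bonds lies inside that group. Now take the bonds in turn. Which one goes? C8-C4 breaks: it joins the two ring atoms that stand outside the double bond. C5-C9 drops to a single bond. C8-C5 rises to a double bond. C9-C4 rises to a double bond. And what is new in the product? It is an open chain, a conjugated diene, with C4 now a methylene end and C8 an alkene carbon bearing one hydrogen and the hydroxymethyl group. The stereocentre of the reactant is gone, and in its place you have the trans geometry drawn at C8-C5, with the hydroxymethyl group and C9 on opposite sides. Counted from the reactant at its lowest located minimum: electronic energies, gas phase, geometries from B3LYP-D3(BJ)/def2-SVP throughout. At M06-2X/def2-TZVP this step's barrier is 36.6 kcal/mol, at ωB97M-V/def2-TZVP 36.7 kcal/mol: a move by +0.1 kcal/mol. Its class, 208 steps computed alike, has a median of +0.3 kcal/mol for that change, with eight of ten from 0.0 kcal/mol to +0.9 kcal/mol: this step lies inside that span. Between M06-2X/def2-TZVP and ωB97M-V/def2-TZVP the class's median move is small, +0.3 kcal/mol: on a next step of this class computed alike it is the allowance that counts: 0.6 kcal/mol around the barrier at M06-2X/def2-TZVP with the median added, as in eight of ten or more of these steps. This step's own sum, 36.9 kcal/mol, misses its barrier at ωB97M-V/def2-TZVP by 0.2 kcal/mol: within the allowance.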